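`CC(=O)c1ccc([C@H:8]2[CH:5]=[CH:7][CH2:1][O:4][S@@:2]2=O)cc1>>CC(=O)c1ccc(/[CH:8]=[CH:5]/[CH:7]=[CH2:1])cc1.O=[S:2]=[O:4]`

`O=[S@:2]1[O:4][CH2:1][CH:7]=[CH:5][C@@H:8]1Cc1ccccc1>>O=[S:2]=[O:4].c1ccc(C/[CH:8]=[CH:5]/[CH:7]=[CH2:1])cc1`

The pair shown is made of two reactions of a single class: from left to right as drawn, a retro-hetero-Diels-Alder loss of sulfur dioxide from a sultine to a diene each time.

Each reaction has one molecule on its left-hand side and two on its right-hand side. The left-hand molecule is a sultine, a ring of six atoms that runs C8, C5, C7, C1, O4, S2 and back to C8, with a double bond between C5 and C7 and an unlabelled oxygen doubly bonded to S2. The right-hand side holds a diene, whose chain of four carbons runs C8, C5, C7, C1, and sulfur dioxide, which contains S2 and O4. In both reactions C8-S2 breaks and C1-O4 breaks. C8-C5 rises to a double bond, C7-C1 rises to a double bond and O4-S2 rises to a double bond, while C5-C7 drops to a single bond.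

The one group that is changed stands on C8, an atom whose bonds change, on both sides of each reaction. On the left-hand side C8 is a ring atom bonded to S2 and C5; on the right-hand side it is a terminal carbon of the diene. In the 4-acetylphenyl member a ring carbon of the benzene ring is bonded directly to C8, and the acetyl group stands para to that attachment. In the benzyl member C8 carries a methylene carbon, and this methylene carbon carries an unsubstituted phenyl ring, one atom away from C8.

Neither the kind of energy nor the level changes: each number is an electronic reaction energy at B3LYP-D3(BJ)/def2-SVP; both reaction energies are defined alike: the difference between the separate, relaxed molecules of the two sides, with the left-hand side subtracted; structures are not part of the comparison: reactants and products are the gas-phase ones in both media; which member has the lower, that is the more negative, reaction energy is said only for differences above 1.0 kcal/mol.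

The 4-acetylphenyl member's reaction energy in the gas phase amounts to 10.9 kcal/mol, the benzyl member's to 15.0 kcal/mol: the 4-acetylphenyl member is lower in reaction energy by 4.1 kcal/mol.

In a conductor-like polarizable continuum model of acetonitrile, 11.0 kcal/mol is computed as the reaction energy of the 4-acetylphenyl member, 15.8 kcal/mol as that of the benzyl member; the 4-acetylphenyl member's reaction energy is the lower of the two, by 4.8 kcal/mol.

Subtracting the 4-acetylphenyl member's reaction energy from the benzyl member's gives the energy of a formal exchange: the benzyl member's reaction forwards, the 4-acetylphenyl member's backwards.

On going from the gas phase to the conductor-like model of acetonitrile the reaction energy of the 4-acetylphenyl member shifts by +0.1 kcal/mol, the one of the benzyl member by +0.8 kcal/mol; the difference was +4.1 kcal/mol and becomes +4.8 kcal/mol: a change of 0.7 kcal/mol.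

In this class, where 240 pairs of 221 reactions are counted, signs aside, the median is 0.6 kcal/mol for a reaction energy's shift and 0.3 kcal/mol for a difference's change, and 0.7 kcal/mol bounds the change in eight pairs out of ten; a lower member can be named in the gas phase in 132 pairs: in the conductor-like model of acetonitrile the same member is lower in 120, the other in none, and the call is too close in 12; this pair was itself counted.

For a pair of the class that was not counted, the difference in the gas phase serves as the estimate in the conductor-like model of acetonitrile, to within 0.7 kcal/mol eight times out of ten; in 120 of the 132 ranked pairs the lower member stays the same; for a single reaction energy the median shift is 0.6 kcal/mol, two times the difference's 0.3 kcal/mol or more; the 0.7 kcal/mol reflects how the differences scatter, not how accurate the continuum model is.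

Carried over unchanged, this pair's difference would be off by 0.7 kcal/mol, within the 0.7 kcal/mol allowed; and the 4-acetylphenyl member keeps the lower reaction energy from the gas phase to the conductor-like model of acetonitrile.

How often such an estimate holds was counted on some computed cases of the class; for further cases it may hold less often.

Oxidised sulfur needs a larger basis than def2-SVP. On the same geometries the more reliable ωB97M-V/def2-TZVP gives gas-phase reaction energies of +6.0 kcal/mol for the 4-acetylphenyl member and +7.8 kcal/mol for the benzyl member.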